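How much does the barrier of `CC(C)[C:5]1=[CH:6][CH2:9][N:2]=[N:8][C@H:1]1C>>CC(C)/[C:5]([CH:6]=[CH2:9])=[CH:1]/C.[N:2]#[N:8]` depend on the level of theory?

Two bonds have to break, C9-N2 and C1-N8, and no bond forms between atoms that were apart. The ring of `CC(C)[C:5]1=[CH:6][CH2:9][N:2]=[N:8][C@H:1]1C` as drawn has six atoms, running C5, C6, C9, N2, N8, C1 and back to C5. C5 carries the isopropyl group and C1 carries the methyl group. The remaining changes are changes of order. C9-C6 rises to a double bond and C5-C1 rises to a double bond, while C6-C5 drops to a single bond. N8-N2 rises to a triple bond, and that pair of atoms leaves as `N#N`. The four carbons C9, C6, C5 and C1 end up as the chain of `C=C/C(=C\C)C(C)C`.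

The step drawn here, read from left to right, is a retro-Diels-Alder loss of dinitrogen from a 3,6-dihydropyridazine to a diene.

The saddle point of this step and the minima on both sides were optimised at B3LYP-D3(BJ)/def2-SVP, the geometry's own level. Every other level is a single point on those geometries.

Your question can now be put exactly. If the structures stay put and only the energy is taken anew, which way does the barrier shift at each other level, and by how much? What barrier stands at each level? And what becomes of the energy of the whole step? Let us take the shifts before the barriers themselves.

What follows is electronic energy at B3LYP-D3(BJ)/def2-SVP in the gas phase wherever nothing else is named, with each barrier counted from the reactant at its lowest located minimum.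

We begin with the basis set alone: set against B3LYP-D3(BJ)/def2-SVP, B3LYP-D3(BJ)/def2-TZVP//B3LYP-D3(BJ)/def2-SVP lowers the barrier, counted from the reactant at its lowest located minimum, by 1.7 kcal/mol, both in electronic energy in the gas phase. Next comes another density functional on the same basis set: set against B3LYP-D3(BJ)/def2-SVP, PBE0-D3(BJ)/def2-SVP//B3LYP-D3(BJ)/def2-SVP raises the barrier, counted from the reactant at its lowest located minimum, by 4.4 kcal/mol, both in electronic energy in the gas phase. Now both the density functional and the basis set change: set against B3LYP-D3(BJ)/def2-SVP, ωB97M-V/def2-TZVP//B3LYP-D3(BJ)/def2-SVP raises the barrier, counted from the reactant at its lowest located minimum, by 4.0 kcal/mol, both in electronic energy in the gas phase. Back on the basis set of the geometry, with yet another density functional, set against B3LYP-D3(BJ)/def2-SVP, ωB97X-D/def2-SVP//B3LYP-D3(BJ)/def2-SVP raises the barrier, counted from the reactant at its lowest located minimum, by 6.4 kcal/mol, both in electronic energy in the gas phase. That density functional then goes onto the basis set we began with: set against B3LYP-D3(BJ)/def2-SVP, ωB97X-D/def2-TZVP//B3LYP-D3(BJ)/def2-SVP raises the barrier, counted from the reactant at its lowest located minimum, by 4.7 kcal/mol, both in electronic energy in the gas phase.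

For the barriers themselves, in the same order, keeping the structures of the saddle point and of the minima on both sides as B3LYP-D3(BJ)/def2-SVP gave them, the barrier in electronic energy above the reactant at its lowest located minimum in the gas phase is 13.1 kcal/mol at B3LYP-D3(BJ)/def2-SVP, 11.4 kcal/mol at B3LYP-D3(BJ)/def2-TZVP, 17.6 kcal/mol at PBE0-D3(BJ)/def2-SVP, 17.1 kcal/mol at ωB97M-V/def2-TZVP, 19.6 kcal/mol at ωB97X-D/def2-SVP and 17.8 kcal/mol at ωB97X-D/def2-TZVP.

What remains is the energy of the whole step, from the ring to the diene and dinitrogen, taken level by level in that order. The reference value is a reaction energy of -29.4 kcal/mol in electronic energy between the separate, relaxed molecules of the two sides at B3LYP-D3(BJ)/def2-SVP in the gas phase. With the basis set changed, the calculation has a reaction energy of -35.3 kcal/mol in electronic energy between the separate, relaxed molecules of the two sides at B3LYP-D3(BJ)/def2-TZVP//B3LYP-D3(BJ)/def2-SVP in the gas phase. The next density functional brings a reaction energy of -21.6 kcal/mol in electronic energy between the separate, relaxed molecules of the two sides at PBE0-D3(BJ)/def2-SVP//B3LYP-D3(BJ)/def2-SVP in the gas phase. With both density functional and basis set changed, the value stands at a reaction energy of -33.8 kcal/mol in electronic energy between the separate, relaxed molecules of the two sides at ωB97M-V/def2-TZVP//B3LYP-D3(BJ)/def2-SVP in the gas phase. Two values close the series, a reaction energy of -26.5 kcal/mol in electronic energy between the separate, relaxed molecules of the two sides at ωB97X-D/def2-SVP//B3LYP-D3(BJ)/def2-SVP in the gas phase and a reaction energy of -32.3 kcal/mol in electronic energy between the separate, relaxed molecules of the two sides at ωB97X-D/def2-TZVP//B3LYP-D3(BJ)/def2-SVP in the gas phase.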